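How far along its path does the saddle point of the step below lie, and how does that place stand beside the reaction energy, within the step's class and from class to class? The groups on and next to the reacting atoms can be read off the reaction as drawn, `CN1[CH2:7][CH:8]=[C:5](c2cccc(C#N)c2)[CH2:3]1>>Cn1[cH:7][cH:8][c:5](-c2cccc(C#N)c2)[cH:3]1.[H][H]`. The reactant `CN1[CH2:7][CH:8]=[C:5](c2cccc(C#N)c2)[CH2:3]1` has a ring of five atoms: the ring nitrogen, C7, C8, C5 and C3. The nitrogen carries a methyl group and stands between C7 and C3, so each of these two carbons has the nitrogen as a direct neighbour. C7 and C3 are methylene carbons: C7 bears H7 and a second hydrogen, and C3 bears H3 and a second hydrogen. C7 is next to C8, which bears one hydrogen. C3 is next to C5, which bears an aryl group, a phenyl ring with a cyano group meta to its bond to C5. The drawn double bond of the reactant joins C8 and C5, so the aryl group sits on one end of that double bond. The cyano group stands on the aryl ring, outside the ring of five atoms. The products are `Cn1[cH:7][cH:8][c:5](-c2cccc(C#N)c2)[cH:3]1`, a pyrrole with the same methyl group on nitrogen and the same aryl group on C5, and `[H][H]`, dihydrogen.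

As drawn, from left to right, this step is a loss of dihydrogen from a five-membered ring (a 1,4-elimination across the ring).

Two bonds break and one forms: H7-C7 breaks, C3-H3 breaks, and H7-H3 forms. The two hydrogens that leave the ring come from different carbons and end up bonded to one another. In the ring, C7-C8 rises to a double bond. C5-C3 rises to a double bond as well. C8-C5 drops to a single bond. Every link of the carbon chain C7, C8, C5, C3 thus changes its drawn order, and each end of that chain loses one hydrogen. C7 and C3 each keep their second hydrogen, so in the product C7, C8 and C3 each bear one hydrogen and C5 bears the aryl group. The methyl group and the aryl group stay where they are, and the ring keeps its five atoms. How far have H7-H3, H7-C7 and C3-H3 come at the saddle point?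

At B3LYP-D3(BJ)/def2-SVP in the gas phase: electronic energies, counted from the minimum at the reactant end of the path; a bond's progress is the share made of its change in Wiberg bond order between the path's two ends. 45.6 kcal/mol up to the saddle point, +2.4 kcal/mol from end to end of the path. The saddle point in numbers: H7-H3 1.12 Å (bond order 0.39), H7-C7 1.51 Å (bond order 0.47) and C3-H3 1.49 Å (bond order 0.49). At the saddle point the three forming and breaking bonds have come 45% of their way on the mean; its class, 128 steps computed alike, has a median of 47%, with eight of ten from 45% to 55%: this step lies at the lower edge of that span, within a point of its end. Cut in two at their median reaction energy, +10.1 kcal/mol, these steps part so: the less uphill half has its saddle points at a median of 45%, the other half at 48%: in this class the bonds have come less far at the saddle points of the less uphill steps; this step is of the less uphill half. Three classes, computed alike and ordered by their median reaction energies, each with that median and, behind it, the median of how far the bonds have come at its saddle points: 120 steps of the kind an epoxidation of an alkene by a peracid (the Prilezhaev reaction): -52.6 kcal/mol, 28%; 94 steps of the kind a six-electron ring closure of a dienylketene to a cyclohexa-2,4-dienone: -28.2 kcal/mol, 28%; this step's own class, 128 steps: +10.1 kcal/mol, 47%. In this step's class the bonds have come within 8 points of the class's median in eight of ten or more of the steps: so much to allow for on a next step of the class; less far the less uphill that next step is.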